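The bonds to be made in `CC[C:4]#[N+:1][CH2-:5].C1CC1[N:2]=[CH2:8]>>CC[C:4]1=[N:1][CH2:5][N:2](C2CC2)[CH2:8]1` are C4-C8 and C5-N2. No bond has to be broken outright. As drawn, from left to right, this step is a 1,3-dipolar cycloaddition of a nitrile ylide to an imine. The nitrile ylide `[CH2-:5][N+:1]#[C:4]CC` offers three reacting atoms: C4, N1 and C5. C4 carries an ethyl group and is triple-bonded to N1, which bears a formal positive charge. C5 is a methylene end with a formal negative charge, singly bonded to N1. The imine `[CH2:8]=[N:2]C1CC1` offers two reacting atoms: N2, which carries a cyclopropyl group, and C8, an unsubstituted methylene end. The double bond C8-N2 drops to a single bond. The product `CC[C:4]1=[N:1][CH2:5][N:2](C2CC2)[CH2:8]1` has a new five-membered ring and no formal charges. Its nitrogen N2 is now bonded to three carbons, C5 and C8 are ring methylene groups, and the triple bond of the ylide is now a double bond between C4 and N1. Gas phase, electronic energies, barriers from the separated molecules; the geometries come from B3LYP-D3(BJ)/def2-SVP. 9.2 kcal/mol at B3LYP/def2-SVP, 2.9 kcal/mol at B3LYP-D3(BJ)/def2-SVP: this step's barrier moves by -6.3 kcal/mol between the two. For that change the class's median is -7.0 kcal/mol over 30 steps computed alike; eight of ten lie between -8.2 kcal/mol and -6.1 kcal/mol; this step lies inside that span. The barrier at B3LYP-D3(BJ)/def2-SVP of a next step computed alike is estimated by its barrier at B3LYP/def2-SVP with the class's median added, give or take 1.2 kcal/mol: the sum lay that near in eight of ten or more of the steps counted. With nothing added this step's barriers at B3LYP/def2-SVP and at B3LYP-D3(BJ)/def2-SVP lie 6.3 kcal/mol apart; once the median is added the distance is 0.7 kcal/mol (the sum: 2.2 kcal/mol): within the allowance. The 30 steps counted include this step.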